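I read the drawing before anything else: `N#CC[C:4]#[CH:7].C1CO[BH:2]O1>>N#CC/[CH:4]=[CH:7]/[B:2]1OCCO1`. C7 is the terminal alkyne carbon, and it carries one hydrogen. C4 is its partner in the triple bond. C4 carries a methylene group, and that methylene carries the cyano group. The other molecule is a five-membered ring of boron, two oxygens and two methylene carbons. B2 carries the two ring oxygens and H2, its one hydrogen.

Now the right-hand side. C4 carries no hydrogen on the left, and it carries the former H2 on the right. C7 keeps its own hydrogen and is bonded to B2 on the right. So the boron ends on the terminal carbon, and the new hydrogen ends on the carbon next to the methylene. I count the drawn changes. C7-B2 forms. C4-H2 forms. B2-H2 breaks. That makes two bonds formed and one broken. C7-C4 is drawn triple on the left and double on the right. The cyano group and the ring are drawn alike on both sides.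

The step drawn here, read from left to right, is a hydroboration of an alkyne by a free monomeric borane, boron and hydrogen adding to one side over four centres.

Next I settle where the numbers stand. The saddle point and the minima on both sides were optimised at B3LYP-D3(BJ)/def2-SVP. Every other level here is a single point on those geometries. I have three of them: B3LYP-D3(BJ)/6-31G(d), B3LYP-D3(BJ)/def2-TZVP and ωB97X-D/def2-TZVP. I take them in that order: one basis set after another, then a second functional on the last basis set. What does each move do to the barrier? How high is the barrier at each level? What is the reaction energy at each? I leave these open and go through them one by one.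

One convention comes ahead of any energy: what follows is electronic energy at B3LYP-D3(BJ)/def2-SVP in the gas phase, with each barrier counted from the separated molecules, wherever nothing else is named.

I begin with the shifts. On the first move, from B3LYP-D3(BJ)/def2-SVP to B3LYP-D3(BJ)/6-31G(d)//B3LYP-D3(BJ)/def2-SVP the barrier, counted from the separated molecules, rises by 2.3 kcal/mol; both barriers are in electronic energy in the gas phase. On the second move, from B3LYP-D3(BJ)/def2-SVP to B3LYP-D3(BJ)/def2-TZVP//B3LYP-D3(BJ)/def2-SVP the barrier, counted from the separated molecules, rises by 4.8 kcal/mol; both barriers are in electronic energy in the gas phase. On the third move, from B3LYP-D3(BJ)/def2-SVP to ωB97X-D/def2-TZVP//B3LYP-D3(BJ)/def2-SVP the barrier, counted from the separated molecules, rises by 2.8 kcal/mol; both barriers are in electronic energy in the gas phase.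

Now I turn to the barriers themselves. The level of the geometry has a barrier that comes to 33.0 kcal/mol above the separated molecules, in electronic energy at B3LYP-D3(BJ)/def2-SVP in the gas phase. Next I write down a barrier that comes to 35.3 kcal/mol above the separated molecules, in electronic energy at B3LYP-D3(BJ)/6-31G(d)//B3LYP-D3(BJ)/def2-SVP in the gas phase. Then comes a barrier that comes to 37.8 kcal/mol above the separated molecules, in electronic energy at B3LYP-D3(BJ)/def2-TZVP//B3LYP-D3(BJ)/def2-SVP in the gas phase. I end this list on a barrier that comes to 35.8 kcal/mol above the separated molecules, in electronic energy at ωB97X-D/def2-TZVP//B3LYP-D3(BJ)/def2-SVP in the gas phase.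

One question is left, the energy between the two sides. The calculation gives a -56.9 kcal/mol reaction energy between the separate, relaxed molecules of the two sides, in electronic energy at B3LYP-D3(BJ)/def2-SVP in the gas phase. Next I note a -56.7 kcal/mol reaction energy between the separate, relaxed molecules of the two sides, in electronic energy at B3LYP-D3(BJ)/6-31G(d)//B3LYP-D3(BJ)/def2-SVP in the gas phase. Then I note a -52.5 kcal/mol reaction energy between the separate, relaxed molecules of the two sides, in electronic energy at B3LYP-D3(BJ)/def2-TZVP//B3LYP-D3(BJ)/def2-SVP in the gas phase. I finish with a -54.3 kcal/mol reaction energy between the separate, relaxed molecules of the two sides, in electronic energy at ωB97X-D/def2-TZVP//B3LYP-D3(BJ)/def2-SVP in the gas phase.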